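`C1CC[CH:6]=[N+:5]([O-:2])C1.C[C:8]#[C:1]CO>>C[C:8]1=[C:1](CO)[C@H:6]2CCCC[N:5]2[O:2]1`

`C1CC[CH:6]=[N+:5]([O-:2])C1.CC[C:1]#[C:8]C>>CC[C:1]1=[C:8](C)[O:2][N:5]2CCCC[C@@H:6]21`

The two reactions shown share their class: either one, taken from left to right as drawn, is a 1,3-dipolar cycloaddition of a nitrone to an alkyne.

The single change between the two structures is the group on C1: the hydroxymethyl member carries a hydroxymethyl group there, the ethyl member an ethyl group. On the left-hand side of each reaction stand two separate molecules. One is the nitrone, a six-membered ring that holds N5 and C6, with a double bond between these two atoms and with O2 attached to N5; N5 bears a formal positive charge and O2 a formal negative one. The other is the alkyne, with a triple bond between C1 and C8 and a methyl group on C8. On the right-hand side stands one molecule of two fused rings: the six-membered ring and a five-membered ring of O2, N5, C6, C1 and C8, which share C6-N5. The new bonds are C6-C1 and O2-C8. C6-N5, drawn double on the left-hand side, is single on the right-hand side. C1-C8, drawn triple on the left-hand side, is double on the right-hand side. The formal charges on N5 and O2 are gone. The varied group is bonded directly to C1, an atom whose bonds change, on both sides. The hydroxyl oxygen of the hydroxymethyl group stands one carbon away from C1, as does the terminal methyl carbon of the ethyl group.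

Either member's reaction energy is a difference between the separate, relaxed molecules of the two sides: right-hand side less left-hand side; two reaction energies within 1.0 kcal/mol of each other are too close to call; otherwise the more negative one is named as the lower; the structures of reactants and products were optimised once, at B3LYP-D3(BJ)/def2-SVP, and both levels use them; the reaction energies compared are electronic ones, for the gas phase.

For the reaction energy at B3LYP/def2-SVP the calculation returns -42.0 kcal/mol for the hydroxymethyl member and -36.2 kcal/mol for the ethyl member; the hydroxymethyl member's reaction energy is the lower of the two, by 5.8 kcal/mol.

The reaction energies at B3LYP-D3(BJ)/def2-SVP are -50.1 kcal/mol (the hydroxymethyl member) and -45.6 kcal/mol (the ethyl member): a difference of 4.5 kcal/mol, and the hydroxymethyl member lies lower.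

The ethyl member's reaction energy less the hydroxymethyl member's equals the energy of an exchange on paper, in which the ethyl member's reaction runs forwards and the hydroxymethyl member's backwards.

From B3LYP/def2-SVP to B3LYP-D3(BJ)/def2-SVP, -8.1 kcal/mol is the shift of the hydroxymethyl member's reaction energy and -9.4 kcal/mol that of the ethyl member's; the difference was +5.8 kcal/mol and becomes +4.5 kcal/mol: a change of 1.3 kcal/mol.

From 461 reactions of this class 482 pairs were formed and counted: signs aside, the median is 6.6 kcal/mol for a reaction energy's shift and 0.6 kcal/mol for a difference's change, and 1.2 kcal/mol bounds the change in eight pairs out of ten; ranking is possible at B3LYP/def2-SVP for 345 pairs: at B3LYP-D3(BJ)/def2-SVP the ranking comes out the same in 291, opposite in 1, too close to call in 53; this pair is one of the pairs counted for the class.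

Looking ahead to the next pair of this class, take the difference as it stands at B3LYP/def2-SVP and use that value at B3LYP-D3(BJ)/def2-SVP: eight pairs out of ten stay within 1.2 kcal/mol; of the 345 ranked pairs the ranking survives in 291; one reaction energy alone shifts by 6.6 kcal/mol in the median, at least double the 0.6 kcal/mol of a difference; the counts compare one setting with the other and give no verdict on either level.

This pair's own difference changes by 1.3 kcal/mol between the two settings, outside the rule's 1.2 kcal/mol; and the hydroxymethyl member keeps the lower reaction energy from B3LYP/def2-SVP to B3LYP-D3(BJ)/def2-SVP.

How often such an estimate holds was counted on some computed cases of the class; for further cases it may hold less often.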